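When somebody quotes "the barrier" of this step, which number do they mean?

Let us start with the two molecules as drawn: `CS(=O)(=O)[N:5]=[N+:1]=[N-:2].CN1C(=O)[CH:6]=[CH:7]C1=O>>CN1C(=O)[C@H:6]2[N:5](S(C)(=O)=O)[N:1]=[N:2][C@H:7]2C1=O`. On the left, N5 carries the methylsulfonyl group and stands at one end of a chain of three nitrogens, N5, N1 and N2, with a formal positive charge on N1 and a formal negative charge on N2. In the other molecule, C6 and C7 are joined by a double bond inside a five-membered ring, and each is bonded to a ring carbonyl carbon. The ring nitrogen bears a methyl group.

On the right, N5-C6 forms and N2-C7 forms, so a new five-membered ring closes through N5, N1, N2, C7 and C6. C6-C7 drops to a single bond, and N5-N1 drops to a single bond.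

The step drawn here, read from left to right, is a 1,3-dipolar cycloaddition of an azide to an alkene.

Two questions are open. How high is the saddle point between these two ends? And how far does that number move when the energy is computed another way? The word alone names a saddle point; a number needs a kind of energy, a zero, a level and a medium beside it. Let us fix our terms: unless something else is named, an energy here is an electronic energy at ωB97M-V/def2-TZVP on geometries from B3LYP-D3(BJ)/def2-SVP in the gas phase and a barrier is counted from the complex of the two partners.

On those terms, the step has a barrier of 25.1 kcal/mol above the complex of the two partners, in electronic energy at ωB97M-V/def2-TZVP//B3LYP-D3(BJ)/def2-SVP in the gas phase.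

Now keep the atoms where they are and change only the method that computes the energy. In the calculation, one set of structures, the saddle point and the minima on both sides as optimised at B3LYP-D3(BJ)/def2-SVP, gives a barrier in electronic energy above the complex of the two partners in the gas phase of 20.6 kcal/mol at B3LYP-D3(BJ)/def2-SVP, 21.6 kcal/mol at B3LYP/6-31G(d), 24.8 kcal/mol at ωB97X-D/6-311+G(d,p), 23.5 kcal/mol at ωB97X-D/def2-SVP and 25.1 kcal/mol at ωB97M-V/def2-TZVP. Every one of those numbers belongs to one saddle point, and each is correct for its own method.

Take them one at a time, each against the level that produced the geometries. To begin, in electronic energy in the gas phase, the change from B3LYP-D3(BJ)/def2-SVP to B3LYP/6-31G(d)//B3LYP-D3(BJ)/def2-SVP moves the barrier, counted from the complex of the two partners, by 1.0 kcal/mol: the two values count as about the same. Next, in electronic energy in the gas phase, the change from B3LYP-D3(BJ)/def2-SVP to ωB97X-D/6-311+G(d,p)//B3LYP-D3(BJ)/def2-SVP raises the barrier, counted from the complex of the two partners, by 4.2 kcal/mol. Then, in electronic energy in the gas phase, the change from B3LYP-D3(BJ)/def2-SVP to ωB97X-D/def2-SVP//B3LYP-D3(BJ)/def2-SVP raises the barrier, counted from the complex of the two partners, by 2.9 kcal/mol.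

What remains is where the step leads, which is to `CN1C(=O)[C@@H]2[C@@H](N=NN2S(C)(=O)=O)C1=O`. The step shows a reaction energy that comes to -10.7 kcal/mol between the minima at the two ends of the path, in electronic energy at B3LYP-D3(BJ)/def2-SVP in the gas phase. It also shows a reaction energy that comes to -15.4 kcal/mol between the minima at the two ends of the path, in electronic energy at ωB97M-V/def2-TZVP//B3LYP-D3(BJ)/def2-SVP in the gas phase.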